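At the reactant end of the path stands `C[B:8](C)[CH2:5][C:6](=[O:1])c1ccco1`. Boron B8 carries two methyl groups and is bonded to the methylene carbon C5; C5 is bonded to the carbonyl carbon C6, and C6 holds O1 by a double bond. The remaining substituent on the carbonyl carbon is a furan ring, five-membered and joined through the carbon next to its ring oxygen. The reaction as drawn runs `C[B:8](C)[CH2:5][C:6](c1ccco1)=[O:1]>>C[B:8](C)[O:1][C:6](c1ccco1)=[CH2:5]`. The step drawn here, read from left to right, is a 1,3-shift of boron from carbon to oxygen in an alpha-boryl ketone.

Read as a chain, the reacting atoms run B8, C5, C6, O1, and boron moves from one end of this chain to the other. On the right-hand side, B8 is bonded to O1, and C5 is a methylene end joined to C6 by a double bond. Comparing the two sides atom by atom, the new bond B8-O1 forms and B8-C5 breaks. In the same step, C6-O1 drops to a single bond and C5-C6 rises to a double bond. Boron has three neighbours on each side of the arrow, so it exchanges one carbon neighbour for an oxygen neighbour. The two methyl groups and the furan ring stand unchanged on both sides. The drawing leaves open where the saddle point lies on the way, how high it stands and how the two ends of the path compare in energy.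

For the energy profile, energies are given in electronic energy at B3LYP-D3(BJ)/def2-SVP in the gas phase, unless something else is named, and a barrier is counted from the minimum at the reactant end of the path. For the bonds, charges are IAO charges and bond orders are Wiberg bond orders in the IAO basis. The distances to look at run from B8 to O1 and from B8 to C5. 2% into the stretch of the path in which the bonds change, the electronic energy at B3LYP-D3(BJ)/def2-SVP in the gas phase stands at 2.2 kcal/mol above the minimum at the reactant end of the path; B8-O1 is 2.35 Å long (bond order 0.12), B8-C5 is 1.61 Å long (0.93).

Where does the transition state lie? The transition state comes at 47% of the stretch of the path in which the bonds change. How high does it stand? The climb amounts to an 8.6 kcal/mol barrier in electronic energy above the minimum at the reactant end of the path at B3LYP-D3(BJ)/def2-SVP in the gas phase, beside a 7.5 kcal/mol barrier in electronic energy above the minimum at the reactant end of the path at ωB97M-V/def2-TZVP//B3LYP-D3(BJ)/def2-SVP in the gas phase. How far have the forming and breaking bonds come at that saddle point? The two forming and breaking bonds have made 52% of their change in bond order at the transition state, on average: by that measure (under 40% early, over 60% late) it is central; where it lies on the way, in per cent of the stretch, is another measure. The path has a single stage.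

Beyond the saddle point, B8, O1 and C5 are again the atoms to look at. 99% into the stretch of the path in which the bonds change, the electronic energy at B3LYP-D3(BJ)/def2-SVP in the gas phase stands at 10.5 kcal/mol below the minimum at the reactant end of the path; B8-O1 is 1.39 Å long (bond order 1.08), B8-C5 is 2.88 Å long (0.02). At 99% of that stretch the path is not yet at its end: the energy there lies 7.9 kcal/mol above the minimum at the product end of the path. The step has a -18.4 kcal/mol reaction energy in electronic energy between the minima at the two ends of the path at B3LYP-D3(BJ)/def2-SVP in the gas phase.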